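`CC(=O)Oc1cccc([C:9]#[N+:7][S-:5])c1.N#C[C:4]#[C:2]C#N`

Which bonds have to be made and which broken among C9, C4, S5 and C2? Take the reaction as drawn: `CC(=O)Oc1cccc([C:9]#[N+:7][S-:5])c1.N#C[C:4]#[C:2]C#N>>CC(=O)Oc1cccc(-[c:9]2[n:7][s:5][c:2](C#N)[c:4]2C#N)c1`. As drawn, from left to right, this step is a 1,3-dipolar cycloaddition of a nitrile sulfide to an alkyne. Start with the left side. The nitrile sulfide has C9 triply bonded to N7, and N7 bonded to S5, with a formal plus charge on N7 and a formal minus charge on S5. What does C9 carry? It carries a benzene ring, and that ring bears an acetate ester, joined through its oxygen, in the meta position to C9. The alkyne partner is a chain of four carbons and two nitrogens: C4 and C2 are joined by a triple bond, and each of them carries one cyano group. On the right you see one molecule, with no formal charges, built around a five-membered isothiazole ring of C9, N7, S5, C2 and C4. You make two bonds: C9-C4 forms, and S5-C2 forms. And what is broken? No bond is lost outright: each pair of atoms bonded on the left is still bonded on the right. C9-N7 and C4-C2 are drawn as triple bonds on the left and as ring bonds on the right. Where do the substituents stand now? The benzene ring on C9 is next to the cyano group on C4, and the cyano group on C2 is next to S5, while S5 and N7 carry no substituent.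

The energies are electronic, in the gas phase; the two levels differ in how the energy is computed, not in the structures: the geometries are those of B3LYP-D3(BJ)/def2-SVP; each reaction energy is taken between the separate, relaxed molecules of the two sides. For this step the calculation gives a reaction energy of -67.3 kcal/mol at B3LYP/def2-SVP and of -77.0 kcal/mol at B3LYP-D3(BJ)/def2-SVP; the shift is -9.7 kcal/mol. Within the class, over 396 counted steps, the same change of level shifts the reaction energy by -8.8 kcal/mol in the median, by -10.6 kcal/mol to -7.0 kcal/mol in eight of ten; this step, one of those counted, lies inside that span. As to a further step of the class, the reaction energy at B3LYP-D3(BJ)/def2-SVP is estimated as the one at B3LYP/def2-SVP less 8.8 kcal/mol; 1.8 kcal/mol is the margin, as far as that span reaches from the median; such a margin covers the move from one level to the other and says nothing of the error left at the second. Applied to this step, the rule turns -67.3 kcal/mol into -76.1 kcal/mol (less 8.8 kcal/mol); at B3LYP-D3(BJ)/def2-SVP the calculation gives -77.0 kcal/mol; the two values lie 0.9 kcal/mol apart, inside the margin. With the geometries unchanged, a better level, ωB97M-V/def2-TZVP, gives this step a reaction energy of -89.6 kcal/mol.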